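Read the drawing before any number: `CO[c:8]1o[cH:1][cH:6][cH:2]1.Clc1ccccc1[CH:7]=[O:3]>>CO[C@@:8]12O[C@@H:1]([CH:6]=[CH:2]1)[O:3][C@@H:7]2c1ccccc1Cl`. On the furan ring, C8 carries the methoxy group and stands next to the ring oxygen. C1, the other carbon beside that oxygen, carries hydrogen. On the aldehyde, C7 carries the chlorophenyl ring, with the chlorine ortho to C7, and O3 is the carbonyl oxygen.

The step drawn here, read from left to right, is a hetero-Diels-Alder reaction of a diene with a heterodienophile.

What must change to get from one side to the other? C8-C7 forms and C1-O3 forms. C7-O3 drops to a single bond. C8-C2 drops to a single bond, C6-C1 drops to a single bond, and C2-C6 rises to a double bond. At the saddle point the reacting atoms form a ring of six atoms, and the transition state is exo.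

The drawing fixes which bonds change, yet it carries no energy. What has to be known next is the height of that saddle point, and a sceptic asks at once how much that height depends on the level. The saddle point and the minima on both sides were optimised at B3LYP-D3(BJ)/def2-SVP, and every other level here is a single point on those geometries.

The setting, unless another is named: electronic energy, B3LYP-D3(BJ)/def2-SVP, the gas phase, with a barrier measured from the separated molecules.

What does a change of level do to the barrier? Take one basis set, then the other. For the first, going from B3LYP-D3(BJ)/def2-SVP to M06-2X/6-311+G(d,p)//B3LYP-D3(BJ)/def2-SVP, in electronic energy in the gas phase, moves the barrier, counted from the separated molecules, by 0.0 kcal/mol: the two values count as about the same. And the second? Going from B3LYP-D3(BJ)/def2-SVP to M06-2X/def2-TZVP//B3LYP-D3(BJ)/def2-SVP, in electronic energy in the gas phase, raises the barrier, counted from the separated molecules, by 2.4 kcal/mol.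

With the shifts known, what are the barriers themselves? Level after level on the same structures (the saddle point and the minima on both sides, from B3LYP-D3(BJ)/def2-SVP), the barrier in electronic energy above the separated molecules in the gas phase reads 22.1 kcal/mol at B3LYP-D3(BJ)/def2-SVP, 22.1 kcal/mol at M06-2X/6-311+G(d,p) and 24.5 kcal/mol at M06-2X/def2-TZVP.

One question stays open: how do the two sides of the reaction stand against each other? The calculation arrives at a 4.8 kcal/mol reaction energy between the separate, relaxed molecules of the two sides, in electronic energy at B3LYP-D3(BJ)/def2-SVP in the gas phase. Next comes a 0.1 kcal/mol reaction energy between the separate, relaxed molecules of the two sides, in electronic energy at M06-2X/6-311+G(d,p)//B3LYP-D3(BJ)/def2-SVP in the gas phase. The remaining value is a 2.1 kcal/mol reaction energy between the separate, relaxed molecules of the two sides, in electronic energy at M06-2X/def2-TZVP//B3LYP-D3(BJ)/def2-SVP in the gas phase.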